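Take the groups on the ring in this drawing: `C[C:6]1=[C:9](c2cccc(F)c2)[CH2:7]S[CH2:4]1>>C[c:6]1[c:9](-c2cccc(F)c2)[cH:7]s[cH:4]1.[H][H]`. The step drawn here, read from left to right, is a loss of dihydrogen from a five-membered ring (a 1,4-elimination across the ring). What sits at the reacting atoms? You see that C4 and C7 are both methylene carbons bonded to the ring sulfur, C4 carrying H4 and C7 carrying H7. Next to C4 stands C6, which bears a methyl group. Next to C7 stands C9, which bears a phenyl ring with one fluorine in the meta position. C6 and C9 share the one double bond of the ring. Which bonds change? H7-C7 breaks, C4-H4 breaks, and H7-H4 forms, giving dihydrogen, `[H][H]`. In the ring, C7-C9 rises to a double bond, C6-C4 rises to a double bond, and C9-C6 drops to a single bond. And what is new in the product, `C[c:6]1[cH:4]s[cH:7][c:9]1-c1cccc(F)c1`? The five-membered ring is now a thiophene, and C4 and C7 each bear one hydrogen. On geometries from B3LYP-D3(BJ)/def2-SVP throughout: electronic energies in the gas phase, with barriers from the reactant at its lowest located minimum. 63.8 kcal/mol at M06-2X/def2-TZVP, 62.8 kcal/mol at ωB97M-V/def2-TZVP: this step's barrier moves by -1.0 kcal/mol between the two. In its class the 266 steps computed alike have a median move of -1.1 kcal/mol; between -1.7 kcal/mol and -0.9 kcal/mol fall eight of ten moves: this step lies inside that span. For a next step computed alike, put the ωB97M-V/def2-TZVP barrier at the M06-2X/def2-TZVP barrier plus the class's median, allowance 0.6 kcal/mol: among the steps counted the allowance covered eight of ten or more. Taken as it is, this step's barrier at M06-2X/def2-TZVP misses the one at ωB97M-V/def2-TZVP by 1.0 kcal/mol; with the median added it reads 62.7 kcal/mol and misses by 0.1 kcal/mol: within the allowance. This step is itself among the 266 steps counted.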